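Student: How high is the barrier when these two molecules close to the ring, and what does the transition state look like?

Tutor: Let me start where somebody with only the drawings started. The forecaster thought at once of a dipole adding across an alkene. It reasoned that the aldehyde group pulls electron density out of the alkene, so that the methyl-bearing carbon should be the electrophilic end. The forecaster mistook the carbon end of the dipole for its more nucleophilic terminus, which in a nitrile oxide is the oxygen, and on that premise the carbon-carbon contact was expected to be the tighter of the two at the saddle point. The oxygen was expected to close onto the carbon next to the aldehyde group at a greater distance. Both new bonds were expected to stay long there, and the forecaster concluded that the geometric change would still lie mostly ahead, so that the transition state would be early. On the barrier, the forecaster reasoned that a reactive dipole should meet an activated alkene at a middling cost. It thought that counting from a bound complex would add something to that cost.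

Now to the molecules themselves. To fix the names, partner A is `[O-:7][N+:4]#[C:6]c1ccc(F)cc1`, which bears N4, C6 and O7, and partner B is `C/[CH:3]=[CH:5]/C=O`, which bears C3 and C5. As drawn, C6-C3 forms and O7-C5 forms, and the product holds a ring of five atoms made of C3, C6, N4, O7 and C5. The methyl group stays on C3, the aldehyde group on C5 and the fluorophenyl group on C6.

Take the geometry of the saddle point next. The optimised structure has a C6-C3 distance of 2.14 Å at the transition state. On that carbon-carbon contact, the forecast of 2.20 Å for C6-C3 was 0.06 Å too long, which counts as a hit. The other contact shows an O7-C5 distance of 2.37 Å. The forecast of 2.50 Å for O7-C5 was 0.13 Å too long, which counts as a hit. For scale, the ring once closed has a C6-C3 distance of 1.52 Å at the product end of the path and an O7-C5 distance of 1.44 Å.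

How far have the bonds come by then? A word on the measures: the charges are IAO charges and the bond orders are of Wiberg's kind, in the IAO basis, at B3LYP-D3(BJ)/def2-SVP. In the calculation, C6-C3 has covered 34% of the way to its product bond order at the transition state, and O7-C5 has covered 20% of the way to its product bond order. The summary figure is this: on average the two forming bonds stand at 27% of their change in bond order. As to where the saddle point lies on the path, the blind forecast that the transition state would be early holds: the transition state is early.

What does it cost each molecule to reach that shape? The convention comes before any energy: barriers are counted from the complex of the two partners; unless something else is named they are given in electronic energy, in the gas phase, at ωB97M-V/def2-TZVP//B3LYP-D3(BJ)/def2-SVP. Bending the molecules is one side of the account, and the electronic distortion energy of partner A at B3LYP-D3(BJ)/def2-SVP in the gas phase, 18.4 kcal/mol, is larger than that of partner B, 6.7 kcal/mol. Against that cost stands an electronic interaction energy of -17.1 kcal/mol between the two distorted partners at the transition state at B3LYP-D3(BJ)/def2-SVP in the gas phase. The counting from free molecules yields a barrier in electronic energy above the separated molecules at B3LYP-D3(BJ)/def2-SVP in the gas phase that comes to 8.1 kcal/mol.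

That leaves your question about the height. The computed climb is a barrier in electronic energy above the complex of the two partners at ωB97M-V/def2-TZVP//B3LYP-D3(BJ)/def2-SVP in the gas phase that comes to 18.9 kcal/mol. For this energy, the blind forecast of 15.5 kcal/mol for the barrier in electronic energy above the complex of the two partners at ωB97M-V/def2-TZVP//B3LYP-D3(BJ)/def2-SVP in the gas phase was 3.4 kcal/mol too low.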